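Let us put the step on the board and stand back from it: `CC(=O)[CH:8]=[N+:5]=[N-:1].c1cc(C[C:7]#[CH:2])co1>>CC(=O)[C@@H:8]1[N:5]=[N:1][C:7](Cc2ccoc2)=[CH:2]1`.

The forecaster thought that the acetyl group on C8 would draw electron density out of the diazo group and leave C8 a weaker nucleophile. The forecaster reasoned that an alkyne carrying only the furylmethyl group would bring neither strong donor nor strong acceptor character. The forecaster concluded that the frontier orbitals would match poorly and that this should push the barrier up. It reasoned that conjugation of the acetyl group with the diazo group would stabilise that reactant slightly and add a little more to the barrier.

For the geometry, the forecaster reasoned that C8 would act as the softer end of the diazo group and that C2 would be the more accessible alkyne carbon. The forecaster expected C8-C2 to be the more advanced bond and shorter than N1-C7. It expected only a modest difference between the two, with no polarizing group on the alkyne. It pictured both forming bonds as long and the termini as still unbent. It concluded that the transition state would be central in position.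

Now we turn to the calculation, and we begin by naming what stands on the board.

The step drawn here, read from left to right, is a 1,3-dipolar cycloaddition of a diazo compound to an alkyne.

Partner A is `CC(=O)[CH:8]=[N+:5]=[N-:1]`, which bears N1, N5 and C8, and partner B is `[CH:2]#[C:7]Cc1ccoc1`, which bears C2 and C7.

Reading the drawing, C8-C2 and N1-C7 are the two bonds that form, and N5 ends up in a five-membered ring with C8, N1, C7 and C2.

Before any height goes on the board, we fix how we count: unless something else is named, barriers are counted from the complex of the two partners and given in electronic energy, in the gas phase, at ωB97M-V/def2-TZVP//B3LYP-D3(BJ)/def2-SVP.

We start with the frontier orbitals of the isolated molecules, where the calculation has the HOMO of partner B at -6.4 eV at B3LYP-D3(BJ)/def2-SVP and the LUMO of partner A at -2.2 eV at B3LYP-D3(BJ)/def2-SVP. Pairing them both ways across the two molecules, the gap from the HOMO of partner B to the LUMO of partner A at B3LYP-D3(BJ)/def2-SVP, 4.2 eV, is smaller than the gap from the HOMO of partner A to the LUMO of partner B at B3LYP-D3(BJ)/def2-SVP, 7.0 eV.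

What does it cost to bend each molecule into the shape it has at the saddle point? The electronic distortion energy of partner B at B3LYP-D3(BJ)/def2-SVP in the gas phase, 9.4 kcal/mol, is smaller than that of partner A, 21.5 kcal/mol.

What do the two get back once they are in contact? Here we write down an electronic interaction energy of -17.6 kcal/mol between the two distorted partners at the transition state at B3LYP-D3(BJ)/def2-SVP in the gas phase.

The 21.5 kcal/mol of electronic energy to distort partner A, the 9.4 kcal/mol of electronic energy to distort partner B and the electronic interaction energy of -17.6 kcal/mol between them add up to the barrier of 13.3 kcal/mol in electronic energy above the separated molecules at B3LYP-D3(BJ)/def2-SVP in the gas phase.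

The medium is the next question on the board. At B3LYP-D3(BJ)/def2-SVP, in electronic energy, the SMD (solvation model based on density) continuum model of toluene in place of the gas phase raises the barrier, counted from the separated molecules, by 1.3 kcal/mol. At B3LYP-D3(BJ)/def2-SVP, in electronic energy, the SMD (solvation model based on density) continuum model of acetonitrile in place of the gas phase raises the barrier, counted from the separated molecules, by 2.7 kcal/mol.

With those noted, we go back to the height that we quote for this step. Our reference height is a 23.6 kcal/mol barrier in electronic energy above the complex of the two partners at ωB97M-V/def2-TZVP//B3LYP-D3(BJ)/def2-SVP in the gas phase.

The blind forecast of 22.0 kcal/mol for the barrier in electronic energy above the complex of the two partners at ωB97M-V/def2-TZVP//B3LYP-D3(BJ)/def2-SVP in the gas phase turned out 1.6 kcal/mol too low, which counts as a hit.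

Let us draw the saddle point itself, one forming bond at a time. The optimised structure has a C8-C2 distance of 2.20 Å at the transition state.

The forecast of 2.22 Å for C8-C2 turned out 0.02 Å too long, which counts as a hit.

The other forming bond shows an N1-C7 distance of 2.26 Å.

The forecast of 2.45 Å for N1-C7 turned out 0.19 Å too long.

For scale, we mark on the board a C8-C2 distance of 1.49 Å at the product end of the path and an N1-C7 distance of 1.43 Å.

Lengths are one ruler, and we want a second one.

The bond orders are of Wiberg's kind, in the IAO basis and the charges are IAO charges, at B3LYP-D3(BJ)/def2-SVP.

At the saddle point we read C8-C2 with a bond order of 0.32 at the transition state and N1-C7 with a bond order of 0.28. On the side of the old multiple bonds stand C8-N5 with a bond order of 1.26, C2-C7 with a bond order of 2.53 and N5-N1 with a bond order of 2.28.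

Now we place the two new bonds on their own scales. C8-C2 stands at 31% of its change in bond order, and N1-C7 stands at 25% of its change in bond order.

What of the path as a whole? Along the path the bonds change in one stage, and the saddle point carries a synchronicity of 0.90 at the transition state.

On average the two forming bonds stand at 28% of their change in bond order at the transition state.

The blind forecast that the transition state would be central does not hold: the transition state is early.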